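Two dienes, `[CH2:8]=[CH:2]/[CH:4]=[CH:1]/C` and `[CH2:8]=[CH:2]/[CH:4]=[CH:1]/Br`, each meet the same vinyl ketone, `[CH2:6]=[CH:7]C(=O)C(F)(F)F`, which bears a trifluoromethyl group on its carbonyl carbon. Each diene is a chain of four carbons, C1, C4, C2 and C8, and its one substituent stands on the terminal carbon C1: a methyl group in the methyl member, a bromine atom in the bromo member. The other terminus, C8, is an unsubstituted methylene end. On the ketone, C7 carries the carbonyl group and C6 is the methylene end. Two bonds form, C1-C6 and C8-C7, and a six-membered ring closes. In that ring C2-C4 rises to a double bond, while C4-C1, C8-C2 and C7-C6 each drop to a single bond. The change in structure sits directly on an atom that gains a bond.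

The forecaster reasoned that the barrier would depend mainly on the electron richness of the diene at its termini. The forecaster thought that the methyl group would act as a mild donor and would lift the occupied frontier level of the diene. It reasoned that this would strengthen the interaction of C1 with the electron-poor carbon C6. Bromine was thought to deactivate the diene relative to methyl through inductive withdrawal. Repulsion from the bromine next to the forming C1-C6 bond should add to this. The forecaster concluded that the methyl member would have the lower barrier. The forecaster guessed a figure for the gap between the two barriers too.

Energies are given in electronic energy at ωB97M-V/def2-TZVP//B3LYP-D3(BJ)/def2-SVP in the gas phase, unless something else is named, and a barrier is counted from the separated molecules. The blind forecast that the methyl member would have the lower barrier holds: the barrier in electronic energy above the separated molecules at ωB97M-V/def2-TZVP//B3LYP-D3(BJ)/def2-SVP in the gas phase for the methyl member, 12.5 kcal/mol, is lower than that for the bromo member, 13.7 kcal/mol. On the size of the gap, the blind forecast of 2.5 kcal/mol for the gap by which the methyl member would lie below the other, both barriers taken in electronic energy above the separated molecules at ωB97M-V/def2-TZVP//B3LYP-D3(BJ)/def2-SVP in the gas phase, came out 1.3 kcal/mol too large, which counts as a hit. The barrier in electronic energy above the separated molecules at ωB97M-V/def2-TZVP//B3LYP-D3(BJ)/def2-SVP in the gas phase of the bromo member lies 1.2 kcal/mol above that of the methyl member.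

The transition states come next, and the bond orders are of Wiberg's kind, in the IAO basis, at B3LYP-D3(BJ)/def2-SVP. The varied group stands on C1. The bond to ask about then is C1-C6, and its partner is C8-C7 at the unsubstituted end of the diene. At the transition state of the methyl member, C8-C7 is less advanced than C1-C6, and at the transition state of the bromo member, C1-C6 is further along than C8-C7. The two members are about the same in the mean share of their change in bond order that the two forming bonds have made, the share of its change in bond order that C8-C7 has made and the share of its change in bond order that C1-C6 has made, all at the transition state. The evenness of the two forming bonds is a further question, and the synchronicity at the transition state of the bromo member, 0.66, is larger than that at the transition state of the methyl member, 0.60. The transition state is early in both members.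

Where the step ends is the remaining question: the reaction energy in electronic energy between the separate, relaxed molecules of the two sides at ωB97M-V/def2-TZVP//B3LYP-D3(BJ)/def2-SVP in the gas phase for the bromo member, -47.8 kcal/mol, is lower than that for the methyl member, -45.6 kcal/mol. Two barriers remain to be named: the methyl member has a barrier of 5.6 kcal/mol in electronic energy above the separated molecules at B3LYP-D3(BJ)/def2-SVP in the gas phase for the methyl member, and the bromo member has a barrier of 6.6 kcal/mol in electronic energy above the separated molecules at B3LYP-D3(BJ)/def2-SVP in the gas phase for the bromo member.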